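Both paths start from the same two molecules and end in a ring of the same size. One partner is `[CH:9]#[N+:7][CH2-:5]`, a three-atom chain running C9, N7, C5, with a formal positive charge on N7 and a formal negative charge on C5. The other is the alkene `CC(C)C[CH:2]=[C:3](C)C`. Its double bond joins C2, which carries one hydrogen and an isobutyl group, to C3, which carries two methyl groups. The two ends of the chain, C9 and C5, are the atoms that bond to the two alkene carbons. Once both have bonded, C9, N7, C5, C2 and C3 make a five-membered ring, C9-N7 drops from a triple to a double bond, and C2-C3 drops to a single bond. That much is common to both routes.

The fork lies in which end goes to which carbon. Path 2 is drawn as `[CH:9]#[N+:7][CH2-:5].CC(C)C[CH:2]=[C:3](C)C>>CC(C)C[C@H:2]1[CH:9]=[N:7][CH2:5][C:3]1(C)C`: C9-C2 forms and C5-C3 forms, giving `CC(C)C[C@H:2]1[CH:9]=[N:7][CH2:5][C:3]1(C)C`, where C9 ends up next to the ring carbon with the isobutyl group. Path 1 is drawn as `[CH:9]#[N+:7][CH2-:5].CC(C)C[CH:2]=[C:3](C)C>>CC(C)C[C@@H:2]1[CH2:5][N:7]=[CH:9][C:3]1(C)C`: C9-C3 forms and C5-C2 forms, giving `CC(C)C[C@@H:2]1[CH2:5][N:7]=[CH:9][C:3]1(C)C`, where C9 ends up next to the ring carbon with the two methyl groups. These are two different products with the same formula.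

For the progress of a bond, one yardstick serves throughout: by bond order is meant the Wiberg bond order in the IAO basis, at B3LYP-D3(BJ)/def2-SVP. How close do the reacting carbons get at each transition state? Do the two new bonds on a path keep pace with each other? How high is each barrier? And what differs between the two transition states?

Take path 2 and look at the carbons closing in. The optimised structure has lengths of 2.39 Å for C9-C2 and 2.45 Å for C5-C3 at the transition state of path 2. Now turn the chain end for end and go to path 1. Here the calculation finds lengths of 2.38 Å for C9-C3 and 2.47 Å for C5-C2 at the transition state of path 1.

Next comes the energy, and one convention covers what follows: unless something else is named, an energy here is an electronic energy at ωB97M-V/def2-TZVP on geometries from B3LYP-D3(BJ)/def2-SVP in the gas phase and a barrier is counted from the separated molecules. Path by path, the barrier in electronic energy above the separated molecules at ωB97M-V/def2-TZVP//B3LYP-D3(BJ)/def2-SVP in the gas phase on path 1, 11.9 kcal/mol, and that on path 2, 12.0 kcal/mol, are about the same. Put as a gap, the barrier in electronic energy above the separated molecules at ωB97M-V/def2-TZVP//B3LYP-D3(BJ)/def2-SVP in the gas phase of path 2 and that of path 1 lie 0.1 kcal/mol apart, which counts as about the same. For a chemist weighing the two rings, path 1 and path 2 lie too close to name a winner.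

That leaves the transition states themselves. Do the two new bonds on path 2 keep pace? At the transition state of path 2, C9-C2 and C5-C3 are about equally far along. And on path 1? C5-C2 and C9-C3 are about equally far along at the transition state of path 1. Where on the road from starting materials to ring do these saddle points lie? The transition state is early in both paths. Set side by side, the two paths are about the same in the mean share of their change in bond order that the two forming bonds have made and the synchronicity, all at the transition state.

Then there are the finished rings: the reaction energy in electronic energy between the separate, relaxed molecules of the two sides at ωB97M-V/def2-TZVP//B3LYP-D3(BJ)/def2-SVP in the gas phase on path 1, -74.1 kcal/mol, and that on path 2, -73.5 kcal/mol, are about the same. A second pair of barriers stands beside the first: the barrier in electronic energy above the separated molecules at B3LYP-D3(BJ)/def2-SVP in the gas phase on path 1, 9.6 kcal/mol, and that on path 2, 9.3 kcal/mol, are about the same.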